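The reactant `C[C@@H:3]1[O:6][CH2:5][C@H:2](C)[CH2:7]1` is a saturated ring of five atoms holding one oxygen. O6 is bonded to C3 on one side and to C5 on the other. C3 carries a methyl group and is bonded to the methylene carbon C7. C2 carries the second methyl group and stands between C7 and C5. H5 is one of the hydrogens on C5. The products are `C[CH2:2][CH:5]=[O:6]` and `C[CH:3]=[CH2:7]`. Comparing the two drawings, O6-C3 breaks, C2-C7 breaks and C5-H5 breaks, while C2-H5 forms. C5-O6 rises to a double bond, and so C5 becomes a carbonyl carbon. C3-C7 rises to a double bond as well.

From the structures alone, the forecaster reasoned that the hydrogen would have to shift between two neighbouring carbons inside the cyclic array. It reasoned that three sigma bonds would be given up while the two pi bonds were only partly made, so the barrier should be large. As to the two ring bonds, the forecaster argued that C3 would take on cationic character when it gives up oxygen, and that its methyl group would stabilise this. The forecaster thought that C2 would receive electron density which its own methyl group should not favour. It therefore expected the carbon-oxygen cleavage to be further along at the saddle point than the carbon-carbon cleavage. It also expected both bonds to be stretched to lengths close to one another.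

The data set of Grambow, Pattanaik and Green reports no path followed down from this saddle point; it checked that the motion of the imaginary mode fits the bonds that change. The saddle point and the energies at B97-D3/def2-mSVP are the set's: enthalpies in the gas phase, each side as the set optimised it, the molecules of a side together as one complex. Ours, at B3LYP-D3(BJ)/def2-SVP on the set's geometries, are the bond orders (Wiberg, IAO basis), the IAO charges and any energy named at that level.

At the saddle point the reacting atoms form a ring of six atoms, and the optimised structure has C2-H5 at 1.58 Å and C5-H5 at 1.24 Å and O6-C3 at 2.44 Å and C2-C7 at 2.32 Å at the transition state. For the carbon-oxygen distance, the forecast of 2.05 Å for O6-C3 came out 0.39 Å too short. The forecast of 2.10 Å for C2-C7 came out 0.22 Å too short. The reference lengths of the ring bonds are O6-C3 at 1.45 Å in the reactant and C2-C7 at 1.54 Å. How far has each ring bond come in bond order? Here O6-C3 has made 83% of its change in bond order at the transition state, and C2-C7 has made 75% of its change in bond order. On the comparison of these two cleavages, the blind forecast that O6-C3 would be further along than C2-C7 at the transition state has the numbers leaning in its favour: they put O6-C3 ahead, though not by enough on every measure for a firm call. The hydrogen transfer gives other shares: C5-H5 has made 41% of its change in bond order at the transition state, and C2-H5 has made 31% of its change in bond order. Set against the ring bonds, at the transition state, C5-H5 is less advanced than O6-C3, and at the transition state, C2-C7 is further along than C2-H5. Over the whole set, the four forming and breaking bonds have made 58% of their change in bond order on average at the transition state, and the saddle point is central.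

How high is the saddle point? The calculation gives a barrier of 71.7 kcal/mol above the reactant. Concerning this height, the blind forecast of 76.0 kcal/mol for the barrier came out 4.3 kcal/mol too high. The two sides differ by a reaction energy of 14.3 kcal/mol. For the back reaction there remains a 57.5 kcal/mol reverse barrier above the products' complex.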